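`Cl[C:4]#[N+:5][N-:1]c1ccccc1.c1cncc([C:8]#[CH:7])c1`

Two bonds have to be made, C4-C8 and N1-C7, and the reaction as drawn is `Cl[C:4]#[N+:5][N-:1]c1ccccc1.c1cncc([C:8]#[CH:7])c1>>Cl[c:4]1[n:5][n:1](-c2ccccc2)[cH:7][c:8]1-c1cccnc1`. No bond is drawn as breaking. C4-N5 and C8-C7 are drawn triple on the left and as ring bonds on the right.

The first partner is a chain of three atoms, C4, N5 and N1. C4 carries the chlorine, N5 bears the formal plus charge, and N1 bears the formal minus charge and carries the phenyl ring. The second partner has its triple bond between C8, which carries the pyridine ring, and C7, which carries the hydrogen. N5 takes up no new bond and stays between C4 and N1. C4 finds its new partner in C8, and N1 finds its new partner in C7. The product has a new ring of five atoms, with the chlorine, the phenyl ring and the pyridine ring as its substituents. As drawn, from left to right, this step is a 1,3-dipolar cycloaddition of a nitrile imine to an alkyne.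

With the structures read, the open matters concern the path, and two conventions serve for all of them. The setting, unless another is named: electronic energy, B3LYP-D3(BJ)/def2-SVP, the gas phase, with a barrier measured from the complex of the two partners. By bond order is meant the Wiberg bond order in the IAO basis, by charge the IAO charge.

The path has a highest point, and its place comes next. Where on the way does the transition state stand? The transition state lies at 21% of the stretch of the path in which the bonds change.

That place leaves its height open. How high is the transition state? The computed climb is a 7.3 kcal/mol barrier above the complex of the two partners, in electronic energy at B3LYP-D3(BJ)/def2-SVP in the gas phase. Beside it stands an 8.7 kcal/mol barrier above the complex of the two partners, in electronic energy at ωB97M-V/def2-TZVP//B3LYP-D3(BJ)/def2-SVP in the gas phase.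

A place on the path and a height still leave the bonds to be judged. How far have the bond changes come at the transition state? Judged by how far the bond changes have come at the transition state, 14% on average (under 40% early, over 60% late), the transition state is early; the per cent of the stretch says where it lies on the way, which is another measure. The path has a single stage.

The atoms to look at now are C4 and C8, and N1 and C7, the ends of the two new bonds. In the calculation, 26% of the way along the stretch of the path in which the bonds change, the electronic energy at B3LYP-D3(BJ)/def2-SVP in the gas phase lies 7.1 kcal/mol above the complex of the two partners; C4-C8 measures 2.32 Å (bond order 0.23), N1-C7 measures 2.38 Å (0.21).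

C4 and N1 are the atoms to stay with, along with their partners C8 and C7. Along the computed path, 76% of the way along that stretch, the energy lies at -45.2 kcal/mol; C4-C8 measures 1.62 Å (bond order 1.00), N1-C7 measures 1.79 Å (0.90).

From the point at 76% of that stretch the energy has 62.3 kcal/mol yet to fall to the minimum at the product end of the path. The calculation gives a reaction energy that comes to -107.5 kcal/mol between the minima at the two ends of the path, in electronic energy at B3LYP-D3(BJ)/def2-SVP in the gas phase.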